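Which bonds have to be made and broken between the named atoms of `CCOC(=O)[CH2:3][C:1](C)(C)[Se@:4](C)=[O:5]>>CCOC(=O)[CH:3]=[C:1](C)C.C[Se:4][OH:5]`?

As drawn, from left to right, this step is a selenoxide syn elimination.

Two bonds break, C1-Se4 and H3-C3, and one forms, H3-O5. H3 passes from C3 to O5. C3-C1, a single bond on the left, rises to a double bond on the right. The selenium-oxygen link, drawn double on the left, is drawn single on the right.

What is the molecule on the left? It is an ethyl ester whose carbonyl carbon is bonded to C3, a methylene carbon carrying H3 and one further hydrogen. C3 is joined to C1, and C1 bears two methyl groups and Se4. Se4 carries a methyl group and O5, and the drawing marks it as a stereocentre.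

What stands on the right? There are two molecules. One is an unsaturated ethyl ester, with the ester group on C3 and two methyl groups on C1, at the two ends of the new double bond. In the other, a selenium compound, Se4 bears a methyl group and O5, and O5 bears the former H3.

What shape does the saddle point take? The transition state is s-cis: the non-reacting carbonyl group on C3 has its oxygen on the same side of its bond to C3 as the forming double bond C3-C1.

A solvent model enters by single points alone, on the geometries optimised in the gas phase; barriers are heights above the reactant at its lowest located minimum; barriers are told in electronic energy, at B3LYP-D3(BJ)/def2-SVP. For this step the calculation gives a barrier of 13.8 kcal/mol in the gas phase and of 14.3 kcal/mol in a conductor-like polarizable continuum model of toluene: the change of medium shifts the barrier by +0.5 kcal/mol. In the class as counted, 134 steps, eight of ten shifts lie from +0.4 kcal/mol to +1.5 kcal/mol, around a median of +1.1 kcal/mol; this step is one of the counted; it lies within that span. When a further step of the class is taken up, the class's rule gives that step's barrier in the conductor-like model of toluene as the one in the gas phase plus 1.1 kcal/mol, plus or minus 0.7 kcal/mol, the span's greatest distance from the median; the margin is on the shift alone, not on how true the continuum model is; more than half of the median shift is margin here (0.7 kcal/mol of 1.1 kcal/mol): the direction carries to a further step, the size much less so. Worked through for this step, 13.8 kcal/mol plus 1.1 kcal/mol equals 14.9 kcal/mol, and the calculation in the conductor-like model of toluene has 14.3 kcal/mol; the two lie 0.6 kcal/mol apart, inside the margin; without the 1.1 kcal/mol of the rule the gap is 0.5 kcal/mol, the smaller of the two: here the 1.1 kcal/mol takes the estimate further off.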